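`O=[C:5]1[CH2:6][CH:8]=[CH:9][C@H:4](C2CCCC2)[O:7]1>>O=[C:5]=[O:7].C1CCC(/[CH:4]=[CH:9]\[CH:8]=[CH2:6])C1`

`O=[C:5]1[CH2:6][CH:8]=[CH:9][C@@H:4](C(F)(F)F)[O:7]1>>O=[C:5]=[O:7].FC(F)(F)/[CH:4]=[CH:9]\[CH:8]=[CH2:6]`

One class holds both reactions shown: taken from left to right as drawn, either one is a retro-hetero-Diels-Alder loss of carbon dioxide from a 3,6-dihydro-2-pyranone to a diene.

The cyclopentyl member and the trifluoromethyl member share one frame: a single ring molecule on the left-hand side, two molecules on the right-hand side. That ring has six members, one of them an oxygen, and it carries a carbonyl group. In ring order the atoms are C5, the carbonyl carbon, then C6, C8, C9, C4 and O7, and O7 closes back onto C5. C8 and C9 share the ring's one carbon-carbon double bond. On the right-hand side stand carbon dioxide, made of C5, its carbonyl oxygen and O7, and a diene, the chain C6, C8, C9, C4. Two bonds are gone: C6-C5 breaks and C4-O7 breaks. C6-C8 rises to a double bond, C9-C4 rises to a double bond, and O7-C5 rises to a double bond. C8-C9 drops to a single bond. The one thing changed between the members is the group on C4: a cyclopentyl ring in the cyclopentyl member, a trifluoromethyl group in the trifluoromethyl member. On the left-hand side it sits on C4, the ring carbon bonded to O7, so right on an atom whose bonds change. On the right-hand side it sits on C4 at one end of the diene.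

Reactants and products keep their gas-phase structures, and the solvent model is applied to these in a single-point calculation; neither the kind of energy nor the level changes: each number is an electronic reaction energy at B3LYP-D3(BJ)/def2-SVP; a difference of 1.0 kcal/mol or less is too close to call; above that, the lower reaction energy is the more negative or less positive one; both reaction energies are defined alike: the difference between the separate, relaxed molecules of the two sides, with the left-hand side subtracted.

In the gas phase the cyclopentyl member shows a reaction energy of 4.9 kcal/mol, the trifluoromethyl member one of 2.9 kcal/mol: a difference of 2.0 kcal/mol, and the trifluoromethyl member lies lower.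

The reaction energies in a conductor-like polarizable continuum model of acetonitrile are 7.8 kcal/mol (the cyclopentyl member) and 5.6 kcal/mol (the trifluoromethyl member): the trifluoromethyl member is lower in reaction energy by 2.2 kcal/mol.

On paper, the trifluoromethyl member's reaction forwards and the cyclopentyl member's backwards add up to an exchange, whose energy is the trifluoromethyl member's reaction energy less the cyclopentyl member's.

The shifts from the gas phase to the conductor-like model of acetonitrile are +2.9 kcal/mol (the cyclopentyl member) and +2.7 kcal/mol (the trifluoromethyl member); that takes the difference from -2.0 kcal/mol to -2.2 kcal/mol: a change of 0.2 kcal/mol.

The count for this class covers 300 pairs built from 247 reactions: a reaction energy shifts by 3.2 kcal/mol in the median, a difference by 0.5 kcal/mol (sizes only); eight in ten differences change by 1.0 kcal/mol at most; ranking is possible in the gas phase for 215 pairs: in the conductor-like model of acetonitrile the ranking comes out the same in 198, opposite in 1, too close to call in 16; that count includes this pair.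

For a pair of the class that was not counted, no correction is applied: the difference in the gas phase is taken over in the conductor-like model of acetonitrile, and eight times out of ten that misses by 1.0 kcal/mol or less; the lower member stays the lower in 198 of 215 pairs that can be ranked; the 0.5 kcal/mol of a difference compares with 3.2 kcal/mol for a reaction energy on its own: at least double; what is measured is the change of medium, not the error of the continuum model.

This pair's own difference changes by 0.2 kcal/mol between the two settings, within the rule's 1.0 kcal/mol; and the trifluoromethyl member keeps the lower reaction energy from the gas phase to the conductor-like model of acetonitrile.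

How often such an estimate holds was counted on some computed cases of the class; for further cases it may hold less often.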